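What does this sulfur ring become, and what should I make of the number given for the step?

Start from the drawing, where the reaction reads `C[C@H:5]1[CH:3]=[C:2](C2CCCC2)[CH2:4][S:1]1(=O)=O>>C/[CH:5]=[CH:3]/[C:2](C1CCCC1)=[CH2:4].O=[S:1]=O`.

As drawn, from left to right, this step is a cheletropic loss of sulfur dioxide from a 3-sulfolene to a diene.

Now the groups at the reacting atoms. S1 carries two doubly bonded oxygens. The two carbons bonded to it differ: C5 bears a methyl group and one hydrogen and is a drawn stereocentre, while C4 is a methylene. Next to them, C3 bears one hydrogen and C2 a cyclopentyl group, and C3 and C2 share the ring's double bond. The left side is one molecule, a five-membered ring of one sulfur and four carbons. The right side is two molecules: an open-chain diene and sulfur dioxide, which takes S1 with its two oxygens. C5-S1 breaks and C4-S1 breaks, and these are the two bonds that are gone. C5-C3 rises to a double bond, drawn trans, and C2-C4 rises to a double bond, while C3-C2 drops to a single bond. The stereocentre at C5 is gone on the right side.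

Geometries, harmonic frequencies and energies are all computed at B3LYP-D3(BJ)/def2-SVP in the gas phase; each reaction energy is the difference between the separate, relaxed molecules of the two sides: what the product side has, less what the reactant side has; the class is one in which one molecule becomes two. A correction of -3.7 kcal/mol leads from this step's reaction energy of 10.8 kcal/mol in electronic energy to 7.1 kcal/mol with zero-point energy. Zero-point energy is what vibrations hold even at absolute zero; one molecule ends as two, so some vibrations have turned into free motion, and the product side holds less zero-point energy. Leaving the class aside and counting all 8,144 computed steps in which one molecule becomes two, none larger than 24 non-hydrogen atoms, the corrections have their median at -3.8 kcal/mol; -5.0 kcal/mol to -2.4 kcal/mol holds four in five; without a class to go by, the estimate is the electronic reaction energy less 3.8 kcal/mol, give or take 1.4 kcal/mol. Counting this class alone, 493 steps give a median correction of -3.5 kcal/mol, four in five between -3.8 kcal/mol and -3.2 kcal/mol; the step told here stands inside that range. The finer rule puts the reaction energy with zero-point energy of a further step of the class at its electronic reaction energy less 3.5 kcal/mol, margin 0.3 kcal/mol, that range's farthest reach from its median; the two margins come from how far the corrections scatter; the error of the level itself is in neither. Worked on this step, the rule by the count of molecules gives 7.0 kcal/mol; computed: 7.1 kcal/mol; 0.1 kcal/mol apart, inside the count's margin of 1.4 kcal/mol. By the class's rule the estimate is 10.8 kcal/mol less 3.5 kcal/mol, or 7.3 kcal/mol: a gap of 0.2 kcal/mol to the computed 7.1 kcal/mol, inside that rule's margin of 0.3 kcal/mol; the nearer estimate is the coarser one. This step's electronic reaction energy is better taken from ωB97M-V/def2-TZVP, which on the same geometries gives +19.6 kcal/mol.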